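Trace the step `Clc1ccc([C:4]#[N+:6][S-:5])cc1.c1csc([CH:3]=[CH2:8])n1>>Clc1ccc([C:4]2=[N:6][S:5][CH2:8][C@H:3]2c2nccs2)cc1` along its path: which bonds change, how high is the barrier, and where does the transition state lie?

The answer starts from the groups on the reacting atoms. In the nitrile sulfide `[S-:5][N+:6]#[C:4]c1ccc(Cl)cc1`, three atoms make up the reacting chain: C4, N6 and S5. C4 carries the para-chlorophenyl group and is joined to N6 by a triple bond. N6 bears a formal positive charge and is joined by a single bond to S5, which bears a formal negative charge and sits at the open end of the chain. In the alkene `[CH2:8]=[CH:3]c1nccs1`, C3 and C8 are joined by a double bond. C3 carries one hydrogen and the thiazole ring, attached through the ring carbon between that ring's sulfur and nitrogen. C8 is a methylene end.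

In the product `Clc1ccc([C:4]2=[N:6][S:5][CH2:8][C@H:3]2c2nccs2)cc1`, both formal charges are gone. The product holds a new five-membered ring, with sulfur and nitrogen as neighbours in it. C4 is now joined to C3, so the para-chlorophenyl group and the thiazole ring stand on neighbouring ring atoms. S5 is now joined to the methylene carbon C8.

The step drawn here, read from left to right, is a 1,3-dipolar cycloaddition of a nitrile sulfide to an alkene.

Two bonds form, C4-C3 and S5-C8. C4-N6 drops to a double bond, and C3-C8 drops to a single bond.

Four questions are open. How high is the barrier? Where on the path does the transition state lie? At which point does each new bond reach half of its change? How many stages does the path have?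

Energies are given in electronic energy at B3LYP-D3(BJ)/def2-SVP in the gas phase, unless something else is named, and a barrier is counted from the complex of the two partners. Throughout, by bond order is meant the Wiberg bond order in the IAO basis.

The path is read through the gaps between the atoms that are to be joined, C4 to C3 and S5 to C8, and through the bond orders across these gaps. A point on the climb shows both gaps and the energy there.

23% into the stretch of the path in which the bonds change, the electronic energy at B3LYP-D3(BJ)/def2-SVP in the gas phase stands at 8.5 kcal/mol above the complex of the two partners; C4-C3 is 2.55 Å long (bond order 0.09), S5-C8 is 2.76 Å long (0.15).

Next comes the crest of the path. The transition state lies at 44% of the stretch of the path in which the bonds change, and judged by how far the bond changes have come, the transition state is early. The climb to this crest comes out as a barrier of 11.5 kcal/mol in electronic energy above the complex of the two partners at B3LYP-D3(BJ)/def2-SVP in the gas phase, beside a barrier of 13.0 kcal/mol in electronic energy above the complex of the two partners at ωB97M-V/def2-TZVP//B3LYP-D3(BJ)/def2-SVP in the gas phase.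

Now each new bond can be taken on its own. C4-C3 reaches half of its change at 58% of the stretch of the path in which the bonds change, and S5-C8 reaches half of its change at 55% of that stretch.

For the number of stages, the energy profile as a whole is what to look at. In the calculation, the path runs in one stage.

The remaining thing to look at is the pair of gaps at the close of the stretch, where the new ring can be traced through its five atoms.

100% into the stretch of the path in which the bonds change, the electronic energy at B3LYP-D3(BJ)/def2-SVP in the gas phase stands at 23.3 kcal/mol below the complex of the two partners; C4-C3 is 1.64 Å long (bond order 0.91), S5-C8 is 2.00 Å long (0.91).

The point at 100% of that stretch is not the path's end: its energy stands 9.1 kcal/mol above the minimum at the product end of the path.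

The step has a -32.4 kcal/mol reaction energy in electronic energy between the minima at the two ends of the path at B3LYP-D3(BJ)/def2-SVP in the gas phase. B3LYP-D3(BJ)/def2-SVP puts this step's reaction energy too high: on the same geometries ωB97M-V/def2-TZVP gives -43.9 kcal/mol.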